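What does one see on a look at `C=[C:3](C)[C:6](N)(C(=O)O)[C-:1]=[NH2+:8]>>C=[C:3](C)/[C:1]([NH2:8])=[C:6](\N)C(=O)O`? The forecaster thought at once of a shift of the isopropenyl group from one carbon to its neighbour. As drawn, C3 is the carbon of the isopropenyl group that is attached to C6. C6 also carries an amino group, the carboxylic acid group and C1. C1 bears a formal negative charge and N8 a formal positive one. In the product `C=[C:3](C)/[C:1]([NH2:8])=[C:6](\N)C(=O)O` the isopropenyl group stands on C1. The bond C6-C3 breaks and the bond C1-C3 forms, and the three carbons C1, C3 and C6 make up the ring of the transition state.

How high should the barrier be? The forecaster reasoned that C1 with its charged nitrogen neighbour amounts to a divalent carbon stabilised by nitrogen. It reasoned that an alkenyl group migrates more readily than a saturated alkyl group because its attached carbon can bridge both ends with its p orbital. The forecaster argued that the receiving carbon would be a poor electrophile, which should make the shift harder than at an unstabilised divalent carbon. Weighing the two, it expected a barrier of middling height.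

Where should the transition state lie? The forecaster pictured C3 over the bond between C1 and C6. It thought that the low-lying product should pull the saddle point toward the reactant side, but it judged that bridged shifts should have rather symmetric geometries. The forecaster concluded that the transition state would be central. It expected the breaking bond to be stretched and the forming bond to be the longer of the two.

What has to be known to test this? The geometry comes before anything else. The calculation starts from C6-C3 at 1.56 Å at the reactant end of the path. At the saddle point it gives lengths of 1.80 Å for C1-C3 and 1.86 Å for C6-C3 at the transition state, and the path ends with C1-C3 at 1.49 Å at the product end of the path. Is this point a true saddle? The calculation finds a single imaginary frequency of 570i cm-1. Which stretch carries that mode? By the calculation, of the stretching of the two forming and breaking bonds in the imaginary mode, C1-C3 makes up 57%.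

Lengths alone do not say how far the bonding has changed. For that a convention is needed: the bond orders are of Wiberg's kind, in the IAO basis and the charges are IAO charges, at B3LYP-D3(BJ)/def2-SVP. The calculation gives C1-C3 with a bond order of 0.55 at the transition state and C6-C3 with a bond order of 0.50. As a share of the whole change, on average the two forming and breaking bonds stand at 48% of their change in bond order. What of the two bonds that stay in place? The calculation gives C1-N8 with a bond order of 1.34 and C6-C1 with a bond order of 1.17. Does charge move onto the receiving carbon? The calculation puts -0.16 e on C1 at the reactant end of the path and -0.15 e on C1 at the transition state. As for the course of the path, along the path the bonds change in one stage.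

Now the energies, and here too a convention is stated: the level is M06-2X/def2-TZVP//B3LYP-D3(BJ)/def2-SVP in the gas phase and the energies are given in electronic energy, unless something else is named; a barrier is counted from the minimum at the reactant end of the path. The calculation gives a barrier of 28.4 kcal/mol in electronic energy above the minimum at the reactant end of the path at M06-2X/def2-TZVP//B3LYP-D3(BJ)/def2-SVP in the gas phase. How does the number depend on the functional? According to the calculation, on this one geometry the barrier in electronic energy above the minimum at the reactant end of the path in the gas phase comes to 26.0 kcal/mol at B3LYP-D3(BJ)/def2-SVP, 30.7 kcal/mol at ωB97M-V/def2-TZVP and 28.4 kcal/mol at M06-2X/def2-TZVP. For the step as a whole the calculation gives a reaction energy of -43.0 kcal/mol in electronic energy between the minima at the two ends of the path at M06-2X/def2-TZVP//B3LYP-D3(BJ)/def2-SVP in the gas phase.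

The verdicts can now be taken item by item. On the height of the barrier: the blind forecast of 22.0 kcal/mol for the barrier in electronic energy above the minimum at the reactant end of the path at M06-2X/def2-TZVP//B3LYP-D3(BJ)/def2-SVP in the gas phase came out 6.4 kcal/mol too low. On the place of the transition state: the blind forecast that the transition state would be central holds: the transition state is central. On the forming bond: the blind forecast of 2.10 Å for C1-C3 at the transition state came out 0.30 Å too long. On the breaking bond: the forecast of 1.95 Å for C6-C3 came out 0.09 Å too long, which counts as a hit.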